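The forecaster could see two drawings and a list of bonds. It had no geometry, no energy and no charge from any calculation. The reactant is `CC1=C(N)OC1`, with labels `C[C:3]1=[C:4](N)[O:5][CH2:7]1`: a ring of four atoms, C3, C4, O5 and C7, with a double bond drawn between C3 and C4, an amino group on C4 and a methyl group on C3. The products are `[CH2:7]=[O:5]` and `C[C:3]#[C:4]N`. In this step C4-O5 breaks and C7-C3 breaks. O5 and C7 leave as the carbonyl compound, and C3 and C4 stay joined in the alkyne.

How high would the barrier be? The forecaster reasoned that a cleavage of the two ring bonds in one motion is disfavoured by orbital symmetry, so that the climb should be costly. It thought that the products would lend the transition state scant help. The forecaster argued that the lone pair of the amino group could push electron density toward C4 while the carbon-oxygen bond stretches, so that O5 would leave with its electron pair as a developing alkoxide. Charge separation of that kind was expected to ease the cost of the cleavage, and the guessed barrier was set with that relief counted in.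

How long would the two breaking bonds be at the saddle point? The forecaster pictured the carbon-oxygen bond as the one that would stretch well beyond its ring value. The carbon-carbon bond was expected to be moderately stretched as well, trailing its partner.

Where on the path would the saddle point lie? The forecaster judged that one bond would be advanced and the other only partly broken, and it assumed that the two ends of the path would differ little in energy. From both thoughts it concluded that the transition state should be central.

Now the optimised structures, beginning with the carbon-carbon bond. The ring starts with a C7-C3 distance of 1.51 Å at the reactant end of the path, and the saddle point has a C7-C3 distance of 1.60 Å at the transition state. The forecast of 1.95 Å for C7-C3 was 0.35 Å too long.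

The carbon-oxygen bond comes next. The calculation finds a C4-O5 distance of 1.38 Å at the reactant end of the path and then a C4-O5 distance of 2.35 Å at the transition state. On this second distance, the forecast of 2.15 Å for C4-O5 was 0.20 Å too short.

How far has each bond come, counted in bond order? A word on terms: by bond order is meant the Wiberg bond order in the IAO basis, by charge the IAO charge, at B3LYP-D3(BJ)/def2-SVP. By that count C4-O5 has made 94% of its change in bond order at the transition state, while C7-C3 has made 23% of its change in bond order. For the pair, the two breaking bonds have made 59% of their change in bond order on average. As to the place of the saddle point on the path, the blind forecast that the transition state would be central holds: the transition state is central.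

What happens to the charge on the leaving oxygen? The computed values are -0.39 e on O5 at the reactant end of the path and -0.74 e on O5 at the transition state.

The energy remains. The convention: barriers are counted from the minimum at the reactant end of the path; unless something else is named they are given in electronic energy, in the gas phase, at M06-2X/def2-TZVP//B3LYP-D3(BJ)/def2-SVP. The climb out of the four-membered ring comes out as a barrier of 58.0 kcal/mol in electronic energy above the minimum at the reactant end of the path at M06-2X/def2-TZVP//B3LYP-D3(BJ)/def2-SVP in the gas phase. The blind forecast of 42.0 kcal/mol for the barrier in electronic energy above the minimum at the reactant end of the path at M06-2X/def2-TZVP//B3LYP-D3(BJ)/def2-SVP in the gas phase was 16.0 kcal/mol too low.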